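`CC1(C)C[C@H:9]2[N:6]=[N:8][C@:7]1(C)[N:5]=[N:3]2>>CC1(C)C[CH:9]=[N:6][N:8]=[C:7]1C.[N:3]#[N:5]`

`CC(=O)N[C@@]1(C)C[C@@H:9]2[N:6]=[N:8][C@@:7]1(C)[N:5]=[N:3]2>>CC(=O)N[C@@]1(C)C[CH:9]=[N:6][N:8]=[C:7]1C.[N:3]#[N:5]`

The pair shown is made of two reactions of a single class: each time, from left to right as drawn, a retro-Diels-Alder loss of dinitrogen from the bridged adduct of an azine and an alkene or allene.

Same core in the methyl member and the acetamido member: one bridged bicycle on the left-hand side, two molecules on the right-hand side. On the left, C7 and C9 are the bridgeheads, linked by three bridges: the pair N5 and N3, the pair N6 and N8, each drawn with a nitrogen-nitrogen double bond, and a two-carbon bridge. That carbon bridge has a methylene bonded to C9 and a substituted carbon bonded to C7. On the right stand a six-membered ring with two adjacent ring nitrogens and a free dinitrogen molecule.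

Told once for both reactions: C7-N5 breaks and N3-C9 breaks. N5-N3 rises to a triple bond. C7-N8 rises to a double bond, C9-N6 rises to a double bond, and N6-N8 drops to a single bond.

The one changed group sits on the substituted carbon of the bridge: the methyl member has two methyl groups there, the acetamido member one methyl group and one acetamido group, attached through its nitrogen. On each side of the reaction, that carbon is bonded directly to C7 and reaches C9 through the methylene. So the acetamido group stands on no atom whose bonds change; its carbon is next to C7.

In the solvent model no structure is relaxed again: reactants and products stand as optimised in the gas phase; only the medium changes; the reaction energies stay electronic and at B3LYP-D3(BJ)/def2-SVP; two reaction energies within 1.0 kcal/mol of each other are too close to call; otherwise the more negative one is named as the lower; a reaction energy is, for both members, the difference between the separate, relaxed molecules of the two sides, left-hand side subtracted from right-hand side.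

The reaction energies in the gas phase are -32.6 kcal/mol (the methyl member) and -32.8 kcal/mol (the acetamido member); neither is named as the lower, since 0.2 kcal/mol is too close to call.

In a conductor-like polarizable continuum model of toluene, -32.8 kcal/mol is computed as the reaction energy of the methyl member, -34.1 kcal/mol as that of the acetamido member; the acetamido member's reaction energy is the lower of the two, by 1.3 kcal/mol.

Subtracting the methyl member's reaction energy from the acetamido member's gives the energy of a formal exchange: the acetamido member's reaction forwards, the methyl member's backwards.

As the medium changes, the methyl member's reaction energy shifts by -0.2 kcal/mol, the acetamido member's by -1.3 kcal/mol: the difference goes from -0.2 kcal/mol to -1.3 kcal/mol, a change of 1.1 kcal/mol.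

For this class the count runs over 416 pairs, which draw on 385 reactions: one reaction energy shifts by 1.3 kcal/mol and a pair's difference by 0.2 kcal/mol (median sizes); in eight pairs out of ten the difference changes by 0.4 kcal/mol at most; a lower member can be named in the gas phase in 191 pairs: in the conductor-like model of toluene the same member is lower in 179, the other in none, and the call is too close in 12; the pairs counted for the class include this pair.

In the case of one more pair from this class, carry the difference in the gas phase over unchanged; eight times out of ten the difference in the conductor-like model of toluene lies within 0.4 kcal/mol of that; the lower member stays the lower in 179 of 191 pairs that can be ranked; single reaction energies are shifted at least twice as much, 1.3 kcal/mol against 0.2 kcal/mol in the median; whether the continuum model is right in itself, these counts do not say.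

This pair's own difference changes by 1.1 kcal/mol between the two settings, outside the rule's 0.4 kcal/mol; no ranking can be given in the gas phase; in the conductor-like model of toluene the acetamido member is the lower.

How often such an estimate holds was counted on some computed cases of the class; for further cases it may hold less often.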